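The forecaster could see the two reactants `C=C(C)OC` and `CCC(=O)O`, the two products `C=C=C` and `CCC(O)(O)OC`, and the list of bonds that change. It could see neither a geometry of the saddle point nor any energy. The labelled reaction is `C=[C:8]([O:5]C)[CH3:3].CC[C:1](O)=[O:7]>>C=[C:8]=[CH2:3].CC[C:1](O)([OH:7])[O:5]C`. Read off the drawn structures, C1-O5 forms and O7-H3 forms, while C3-H3 breaks and C8-O5 breaks. The methoxy oxygen O5 is bonded to C8 in the reactant and to C1 in the product. The hydrogen H3 is bonded to C3 in the reactant and to O7 in the product. C1-O7 drops to a single bond, and C3-C8 rises to a double bond. The reacting atoms form a ring of six atoms at the transition state.

The forecaster reasoned that both products would be costly to make. It thought that the cumulated diene gives up the conjugation of the ether oxygen with the double bond. It thought also that the tetrahedral adduct gives up the carbonyl pi bond. The forecaster judged the breaking bonds to be poor candidates: the vinylic carbon-oxygen bond was thought to be strong, and the allylic hydrogen was thought to have almost no acidity. The forecaster argued that the carbonyl oxygen should be a weak base and that the carbonyl carbon should be only a moderate electrophile. A further cost was expected from C8, which should approach a linear arrangement while being a member of the ring. From these reasons the forecaster concluded that the barrier should be high. The forecaster inferred that a transition state of so costly a step should look like the products. The hydrogen was expected to stand around or beyond the middle of its transfer, with C3-H3 stretched accordingly. The forecaster pictured the methoxy group attacking the carbonyl carbon, and it guessed a C1-O5 distance somewhat above the product value.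

The RGD1 data set gives the saddle point and the energies: electronic energies at B3LYP-D3/TZVP in the gas phase, each side as the set optimised it, each molecule on its own. Ours, on the set's geometries, are the bond orders (Wiberg, IAO basis) and the IAO charges, at B3LYP-D3(BJ)/def2-SVP. The set assigned the saddle point to this reaction with a trained classifier, and it reports no path followed from it at a DFT level.

The geometry of the ring comes before the energies. For the new carbon-oxygen bond the optimised saddle point has C1-O5 at 1.67 Å at the transition state, with a C1-O5 bond order of 0.59. On this distance, the forecast of 1.75 Å for C1-O5 was 0.08 Å too long, which counts as a hit. The hydrogen is next: the same structure shows C3-H3 at 1.65 Å and O7-H3 at 1.08 Å. The forecast of 1.45 Å for C3-H3 was 0.20 Å too short. The bond of the methoxy oxygen to its old carbon completes the set, with C8-O5 at 1.72 Å. The bond orders of the two breaking bonds can be set side by side: the bond order of C8-O5 at the transition state, 0.56, is larger than that of C3-H3, 0.26. Expressed as shares of the change between reactant and product, C3-H3 has made 72% of its change in bond order at the transition state, and C8-O5 has made 46% of its change in bond order. For the two forming bonds, C1-O5 has made 64% of its change in bond order, and O7-H3 has made 68% of its change in bond order. On average the four forming and breaking bonds stand at 62% of their change in bond order. As to where the saddle point stands between the two sides, the blind forecast that the transition state would be late holds: this is a late transition state.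

The energies remain. The calculation gives a reaction energy that comes to 32.8 kcal/mol. For the back reaction there is a reverse barrier above the separate products that comes to 39.5 kcal/mol. In the forward direction the saddle point has a barrier above the separate reactants that comes to 72.3 kcal/mol. Against that value, the blind forecast of 65.0 kcal/mol for the barrier was 7.3 kcal/mol too low.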